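Look at the drawing: `C[Si](C)(C)/[C:1]([CH:8]=[CH2:6])=[CH:7]/[CH3:3]>>C[Si](C)(C)/[C:1](=[CH:8]/[CH3:6])[CH:7]=[CH2:3]`. C1 carries the trimethylsilyl group and stands between two arms. On one side it is double-bonded to C7, which holds the methyl carbon C3, and C3 bears H3. On the other side it holds C8, double-bonded to the methylene end C6. So what has to change? The H3-C3 bond breaks and the H3-C6 bond forms. C3-C7 rises to a double bond and C8-C6 drops to a single bond. C1-C8 rises to a double bond and C1-C7 drops to a single bond.

As drawn, from left to right, this step is a [1,5]-sigmatropic hydrogen shift.

The molecules on the two sides of this step are the same, though atoms have changed places: the step is degenerate.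

What would you guess from the structures alone? The forecaster reasoned that both sides are one molecule, so their energies should be equal. The forecaster judged the silyl group too remote from H3 to matter for that balance. For the climb, the forecaster thought the diene must turn about C1-C8 to bring C3 and C6 near each other. That turn should cost some energy. The cyclic transition state, with its partly broken bond, should cost a good deal more. The silyl group was expected to shift this only slightly, and the whole climb was expected to stay in the range of such shifts.

Now you need a convention for the numbers. Unless something else is named, an energy here is an electronic energy at ωB97M-V/def2-TZVP on geometries from B3LYP-D3(BJ)/def2-SVP in the gas phase and a barrier is counted from the reactant at its lowest located minimum. How high is the climb, then? The calculation gives a barrier of 37.8 kcal/mol above the reactant at its lowest located minimum, in electronic energy at ωB97M-V/def2-TZVP//B3LYP-D3(BJ)/def2-SVP in the gas phase. The blind forecast of 35.0 kcal/mol for the barrier in electronic energy above the reactant at its lowest located minimum at ωB97M-V/def2-TZVP//B3LYP-D3(BJ)/def2-SVP in the gas phase was 2.8 kcal/mol too low.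

Does the starting point of the count matter? Move the zero, and you read a barrier of 37.9 kcal/mol above the minimum at the reactant end of the path, in electronic energy at ωB97M-V/def2-TZVP//B3LYP-D3(BJ)/def2-SVP in the gas phase.

What about the level of theory? With the saddle point and the minima on both sides kept as optimised at B3LYP-D3(BJ)/def2-SVP, the barrier in electronic energy above the reactant at its lowest located minimum in the gas phase comes to 33.6 kcal/mol at B3LYP-D3(BJ)/def2-SVP, 37.3 kcal/mol at M06-2X/6-31G(d), 37.5 kcal/mol at M06-2X/def2-TZVP, 37.4 kcal/mol at ωB97X-D/def2-TZVP and 37.8 kcal/mol at ωB97M-V/def2-TZVP. Now compare each with the level of the geometry, one pair at a time. In electronic energy in the gas phase, the change from B3LYP-D3(BJ)/def2-SVP to M06-2X/6-31G(d)//B3LYP-D3(BJ)/def2-SVP raises the barrier, counted from the reactant at its lowest located minimum, by 3.7 kcal/mol. Then take the next pair. In electronic energy in the gas phase, the change from B3LYP-D3(BJ)/def2-SVP to M06-2X/def2-TZVP//B3LYP-D3(BJ)/def2-SVP raises the barrier, counted from the reactant at its lowest located minimum, by 3.9 kcal/mol. And the last pair? In electronic energy in the gas phase, the change from B3LYP-D3(BJ)/def2-SVP to ωB97X-D/def2-TZVP//B3LYP-D3(BJ)/def2-SVP raises the barrier, counted from the reactant at its lowest located minimum, by 3.8 kcal/mol.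

Where does the step lead? The step closes on a 0.0 kcal/mol reaction energy between the reactant and the product, each at its lowest located minimum, in electronic energy at ωB97M-V/def2-TZVP//B3LYP-D3(BJ)/def2-SVP in the gas phase. The path shows a 0.0 kcal/mol reaction energy between the minima at the two ends of the path, in electronic energy at ωB97M-V/def2-TZVP//B3LYP-D3(BJ)/def2-SVP in the gas phase. The same path carries a 0.0 kcal/mol reaction energy between the minima at the two ends of the path, in electronic energy at B3LYP-D3(BJ)/def2-SVP in the gas phase. The blind forecast of 0.0 kcal/mol for the reaction energy in electronic energy between the reactant and the product, each at its lowest located minimum at ωB97M-V/def2-TZVP//B3LYP-D3(BJ)/def2-SVP in the gas phase was exactly right, which counts as a hit.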